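Start with what is drawn. The alkene `[CH2:10]=[CH:9]NC(C)=O` has an acetamido nitrogen on C9, while C10 is a plain methylene end with nothing on it but hydrogens. The oxidant `C[C:1](=[O:2])[O:6][OH:7]` carries a carbonyl group, C1 with O2, then O6, then the terminal oxygen O7, which bears H7. The products are the epoxide `CC(=O)N[C@@H:9]1[CH2:10][O:7]1` and the acid `C[C:1](=[O:6])[OH:2]`. To get there, O7 has to be handed over to both alkene carbons: C10-O7 forms and C9-O7 forms. The peroxide bond O7-O6 breaks. The proton has to change its place as well: O7-H7 breaks and H7-O2 forms, so that the departing fragment leaves as a neutral acid.

What would one expect from these structures alone? The forecaster reasoned that the nitrogen lone pair on C9 pushes electron density toward C10, and it reasoned that O7 would therefore bind to C10 ahead of C9. With the alkene made more nucleophilic in this way, the barrier was expected to be well below that of a simple alkene. The forecaster argued that the heat released by oxygen transfer should place the transition state early. The proton shift was expected to trail the attack on C10. The forecaster pictured a path with one saddle point but two distinguishable stages, and the proton transfer should belong to the second of them.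

Now to the calculation, with two conventions to settle beforehand. Throughout, energies are given in electronic energy at B3LYP-D3(BJ)/def2-SVP in the gas phase, unless something else is named, and a barrier is counted from the complex of the two partners. In addition, bond orders are Wiberg bond orders in the IAO basis.

Where on the way from reactants to products does the top of the hill sit? The transition state lies at 30% of the stretch of the path in which the bonds change. On that position, the blind forecast that the transition state would be early holds: judged by how far the bond changes have come, the transition state is early.

At this point the things to look at are the two contacts of O7 with the alkene carbons, the peroxide bond, and the place of the proton. In the optimised path, at 30% of the stretch of the path in which the bonds change the electronic energy at B3LYP-D3(BJ)/def2-SVP in the gas phase is 21.1 kcal/mol above the complex of the two partners, with C10-O7 at 1.96 Å (bond order 0.39), C9-O7 at 2.35 Å (0.15), H7-O2 at 1.65 Å (0.14), O7-H7 at 1.01 Å (0.72), O7-O6 at 1.84 Å (0.51). Comparing the two carbon ends, at the transition state, C10-O7 is further along than C9-O7. For the proton, C10-O7 is further along than H7-O2 at the transition state.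

How high is this point? The climb comes out as a barrier of 21.1 kcal/mol in electronic energy above the complex of the two partners at B3LYP-D3(BJ)/def2-SVP in the gas phase. A single-point energy on the same geometry yields a barrier of 29.6 kcal/mol in electronic energy above the complex of the two partners at ωB97M-V/def2-TZVP//B3LYP-D3(BJ)/def2-SVP in the gas phase. Set against the computed height, the blind forecast of 13.0 kcal/mol for the barrier in electronic energy above the complex of the two partners at B3LYP-D3(BJ)/def2-SVP in the gas phase came out 8.1 kcal/mol too low.

Beyond the top, the questions are when the ring closes at C9 and when H7 crosses over to O2. For the terminal carbon, C10-O7 reaches half of its change at 35% of the stretch of the path in which the bonds change. For the carbon that bears the nitrogen, C9-O7 reaches half of its change at 78% of that stretch. For the proton, H7-O2 reaches half of its change at 78% of that stretch, and along the path H7-O2 and O7-H7 change together. The peroxide bond has its own mark: O7-O6 reaches half of its change at 31% of the stretch of the path in which the bonds change.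

Now the sequence. The blind forecast that C10-O7 would change before H7-O2 along the path holds: along the path H7-O2 lags behind C10-O7.

What of the shape of the whole path? The forecast that the path would run in two stages does not hold: the path has a single stage.

It remains to see where the atoms stand near the product end, with an eye on the ring bond at C9 and on the proton. There, at 99% of the stretch of the path in which the bonds change the electronic energy at B3LYP-D3(BJ)/def2-SVP in the gas phase is 21.6 kcal/mol below the complex of the two partners, with C10-O7 at 1.39 Å (bond order 0.98), C9-O7 at 1.82 Å (0.64), H7-O2 at 1.00 Å (0.70), O7-H7 at 1.60 Å (0.16), O7-O6 at 2.43 Å (0.02).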